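`F[C:4]([CH:1]=[CH2:3])=[CH2:2].N#C/[CH:7]=[CH:9]/Cl`

Fluorine sits on C4, one of the two inner carbons of the diene `[CH2:3]=[CH:1][C:4](=[CH2:2])F`, and C4 is bonded directly to the methylene end C2. The other inner carbon, C1, carries a hydrogen and is bonded to the second methylene end, C3. The four-carbon chain runs C2, C4, C1, C3, with one double bond between each outer pair of atoms and a single bond in the middle. The partner `N#C/[CH:7]=[CH:9]/Cl` is an alkene whose two carbons, C7 and C9, each carry one hydrogen and one group: a cyano group on C7 and a chlorine atom on C9. These two groups stand on opposite sides of the double bond. Of the four carbons that take new bonds, C2 and C3 carry only hydrogens besides their chain neighbours, whereas C7 and C9 each bear a group.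

In this step the bonds C3-C9 and C2-C7 form, joining the two ends of the diene to the two alkene carbons, so a ring closes. C1-C4 rises to a double bond, C3-C1 and C4-C2 each drop to a single bond, and C9-C7 drops to a single bond. The product `N#C[C@H:7]1[CH2:2][C:4](F)=[CH:1][CH2:3][C@@H:9]1Cl` is a cyclohexene, a ring of six carbons in the order C7, C2, C4, C1, C3, C9. Fluorine stays on C4, now an alkene carbon of the ring, with C1 as its alkene partner. The cyano group stays on C7, next to the ring methylene C2, and the chlorine atom stays on C9, next to the ring methylene C3. C7 and C9 are neighbours in the ring, and each is a stereocentre in the drawn product. C2 alone separates C7 from C4, and two ring atoms separate C9 from C4 in either direction around the ring.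

49 reactions that we have computed ourselves make up a card of this reaction's class: each, as drawn, a Diels-Alder reaction, each with a path that joins its two ends; all of them are computed here along the path that puts the dienophile's carbonyl, cyano or nitro group endo (under the diene, towards its two inner carbons) and places the carbon that bears it 1,3 to the diene's substituted carbon on the new ring, and pair a 2-substituted open-chain diene with an (E)-1,2-disubstituted alkene. At ωB97M-V/def2-TZVP//B3LYP-D3(BJ)/def2-SVP in the gas phase, all energies are electronic; a barrier counts from the separated molecules. The card's barriers have a median of 19.3 kcal/mol; eight of ten lie between 15.5 kcal/mol and 25.4 kcal/mol. The card's test on itself: each member is left out in turn and given the median of the others; the mean absolute error is 3.1 kcal/mol, and 37% of the estimates lie within two kcal/mol. This reaction's own estimate, made without it, is 19.3 kcal/mol. Its calculated barrier is 22.2 kcal/mol. Among the card's barriers this one lies inside the span that holds eight of ten. The estimate is 2.9 kcal/mol too low; this miss is about as large as the card's mean error, 3.1 kcal/mol. At the saddle point, for C3-C9 eight of ten of the card's reactions have 2.07 Å to 2.22 Å, the card estimates 2.15 Å, and the calculation gives 2.21 Å; for C2-C7 eight of ten of the card's reactions have 2.24 Å to 2.47 Å, the card estimates 2.33 Å, and the calculation gives 2.29 Å. As judged by how far its bonds have changed, the saddle point is early.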